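Bonds to track in `C/[N+:7]([O-:8])=[CH:1]/c1ccc(Cl)cc1.C[C:4]#[CH:9]>>C[N:7]1[O:8][CH:9]=[C:4](C)[C@H:1]1c1ccc(Cl)cc1`: C1-C4 and O8-C9 form, and the atoms of every other bond that changes stay joined.

The step drawn here, read from left to right, is a 1,3-dipolar cycloaddition of a nitrone to an alkyne.

Now the partners, atom by atom. The nitrone is `C/[N+:7]([O-:8])=[CH:1]/c1ccc(Cl)cc1`. Its reacting unit is three atoms in a row: C1, N7, O8. C1 is double-bonded to N7 and carries one hydrogen and a para-chlorophenyl group, attached through the ring carbon opposite the chlorine. N7 carries the formal positive charge and a methyl group, and it is singly bonded to O8. O8 carries the formal negative charge and has no other substituent: it is a terminal oxygen.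

The alkyne is `C[C:4]#[CH:9]`, which is propyne. Its reacting unit is the triple bond C4-C9. The two ends differ: C4 carries a methyl group and C9 carries a hydrogen. So there is a substituted end and a terminal end, and the drawing says which goes where: C1 bonds to C4, the methyl-bearing carbon, and O8 bonds to C9, the terminal carbon.

Go round the product, `C[N:7]1[O:8][CH:9]=[C:4](C)[C@H:1]1c1ccc(Cl)cc1`, to check: N7, O8, C9, C4, C1, back to N7. That makes a five-membered ring. In this ring C1-N7 drops to a single bond. C4-C9 goes from triple to double, and it is the one double bond in the ring. N7 and O8 remain neighbours, and N7 keeps its methyl group. C9 now sits between O8 and C4 and keeps its hydrogen, while C4 keeps its methyl group. C1 ends up with four different substituents: hydrogen, the para-chlorophenyl group, N7 and C4. The product is drawn with a defined configuration at this carbon. The formal charges on N7 and O8 are gone, so the product is neutral as drawn. Nothing leaves: every atom of both partners is in the product.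

Groups at the reacting atoms, for quick reference: a para-chlorophenyl group and a hydrogen on C1, a methyl group on N7, a methyl group on C4, a hydrogen on C9, and no substituent on O8.

How far a bond has come means the share that it has made of its change in Wiberg bond order between the path's two ends; energies are electronic, at B3LYP-D3(BJ)/def2-SVP, in the gas phase, counted from the complex of the two partners. This step's barrier is 19.7 kcal/mol and its reaction energy -36.2 kcal/mol. At the saddle point C1-C4 measures 2.23 Å (bond order 0.32) and O8-C9 measures 2.03 Å (bond order 0.37). The 223 steps of its class, computed alike, have a median of 31% for how far the two forming bonds have come at the saddle point, and eight of ten lie between 28% and 33%; here it is 34% on the mean: this step lies at the upper edge of that span, within a point of its end. These steps split at their median reaction energy, -43.3 kcal/mol: the more downhill half has its saddle points at a median of 29%, the other half at 32%: in this class the bonds have come less far at the saddle points of the more downhill steps; this step is of the less downhill half. Over 87 classes computed alike the classes' saddle points lie at a median of 27% in the most downhill third of the classes, by their median reaction energies (-107.9 kcal/mol to -31.5 kcal/mol), of 39% in the middle third and of 51% in the third at the uphill end (-9.5 kcal/mol to +39.7 kcal/mol); this step's class, at -43.3 kcal/mol, stands in the first third; for related steps textbooks know this direction, the more downhill the earlier the saddle point, as the Hammond postulate. A next step of this step's class has 3 points to allow for around the class's median: eight of ten or more of its steps keep within that; less far the more downhill that next step is.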